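The reactant `O=[C:8]([N:6]=[N+:4]=[N-:2])[C:7]1(c2ccccc2Cl)CC1` has the carbonyl carbon C8 at its centre, and C8 carries a double-bonded oxygen and two further neighbours, N6 and C7. N6 is the inner atom of an azide chain that runs from N6 through N4 to N2, with a formal positive charge on N4 and a formal negative charge on N2. C7 carries no hydrogen. Its four neighbours are C8, one carbon of a chlorophenyl ring and two methylene carbons. The two methylene carbons and C7 make up a cyclopropane, a ring of three carbons. In the chlorophenyl ring, the chlorine sits on the ring carbon next to the one bonded to C7.

The whole step is drawn as `O=[C:8]([N:6]=[N+:4]=[N-:2])[C:7]1(c2ccccc2Cl)CC1>>[N:2]#[N:4].O=[C:8]=[N:6][C:7]1(c2ccccc2Cl)CC1`. In it, C7-C8 breaks, N6-N4 breaks and C7-N6 forms, so that C7 changes its partner from C8 to N6 and the azide chain loses its two outer atoms. C8-N6 rises to a double bond, and N4-N2 rises to a triple bond. One molecule thus gives two. N2 and N4 leave as dinitrogen, `N#N`. The other product, `O=[C:8]=[N:6][C:7]1(c2ccccc2Cl)CC1`, is an isocyanate, in which N6 stands between C7 and C8 and C8 is the central carbon of the chain from nitrogen to oxygen. The oxygen stays on C8, drawn with a double bond on both sides of the arrow. The cyclopropane and the chlorophenyl ring both stay on C7, which is now attached to the isocyanate group through nitrogen. The chlorine stays on its ring carbon.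

A card of this reaction's class is counted over 58 reactions that we have computed ourselves, each with a path that joins its two ends; each is, as drawn, a Curtius rearrangement; all of them start from an acyl azide in which a tertiary carbon shifts (Curtius). A barrier counts from the minimum at the reactant end of the path; all energies are electronic, at ωB97M-V/def2-TZVP//B3LYP-D3(BJ)/def2-SVP in the gas phase. From 28.1 kcal/mol to 31.1 kcal/mol run the middle eight tenths of the card's barriers; the median of all is 29.3 kcal/mol. The card's test on itself: each member is left out in turn and given the median of the others; the mean absolute error is 1.0 kcal/mol, and 95% of the estimates lie within two kcal/mol. Made without this reaction, the estimate is 29.3 kcal/mol. The calculation gives a barrier of 31.0 kcal/mol. This barrier lies at the upper edge of the span in which eight of ten of the card's barriers lie. At 1.7 kcal/mol too low, the estimate's miss is larger than the card's mean error of 1.0 kcal/mol. At the saddle point, for C7-N6 the card's middle eight tenths run from 2.16 Å to 2.27 Å, the card's estimate is 2.23 Å, the calculated length 2.17 Å; for C7-C8 the card's middle eight tenths run from 1.57 Å to 1.67 Å, the card's estimate is 1.63 Å, the calculated length 1.59 Å; for N6-N4 the card's middle eight tenths run from 1.77 Å to 1.81 Å, the card's estimate is 1.79 Å, the calculated length 1.77 Å. As judged by how far its bonds have changed, the saddle point is early.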